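What could the forecaster see? Only the drawn structures, the list of bonds that change, and what was asked. No length, no bond order, no energy. I take the same view before I look at anything else.

The reactant is `OCC[CH:5]1[CH2:3][O:8][CH2:4]1`. It holds a ring of four atoms: C5, C3, O8 and C4. C5 carries the hydroxyethyl chain. The products are `[O:8]=[CH2:3]` and `OCC[CH:5]=[CH2:4]`. So C5-C3 breaks and O8-C4 breaks. C5-C4 rises to a double bond, and C3-O8 rises to a double bond. That much I can read off the drawing.

Now the forecaster's reasoning. The forecaster reasoned that a ring of this size cannot open evenly. It expected one ring bond to be almost gone at the transition state, and it expected the other to be only moderately stretched. The forecaster judged C4 to be a primary centre that would make a poor cation. It reasoned that C5 is secondary and that C3 could draw on the lone pair of the oxygen. From this the forecaster concluded that C5-C3 would be the greatly stretched bond, and it expected O8-C4 to be stretched less. For the barrier, the forecaster thought of what the unimolecular decomposition of such rings typically needs, and it expected a hybrid functional to place the value somewhat above that. The forecaster assumed that the products would lie above the reactant in enthalpy. With that and the large stretch of one bond, it expected a late transition state.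

The saddle point and the energies at ωB97X-D3/def2-TZVP are those of the data set of Grambow, Pattanaik and Green: enthalpies in the gas phase, each side as the set optimised it, the molecules of a side together as one complex. The set checked that the motion of the imaginary mode fits the bonds that change and reports no path followed down from the saddle point. Bond orders (Wiberg, IAO basis) and IAO charges are ours, at B3LYP-D3(BJ)/def2-SVP on the set's geometries, as is any energy named at that level.

I begin with the carbon-carbon bond of the ring. The optimised structures have C5-C3 at 1.54 Å in the reactant and C5-C3 at 1.86 Å at the transition state. On this length, the forecast of 2.15 Å for C5-C3 was 0.29 Å too long.

Next the carbon-oxygen bond. Here I find O8-C4 at 1.44 Å in the reactant and O8-C4 at 2.10 Å at the transition state. The forecast of 1.75 Å for O8-C4 was 0.35 Å too short.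

The bond orders come next. The bond order of O8-C4 at the transition state, 0.27, is smaller than that of C5-C3, 0.48. As shares of the change: C5-C3 has made 52% of its change in bond order at the transition state, and O8-C4 has made 72% of its change in bond order. The two bonds that stay show a C5-C4 bond order of 1.27 and a C3-O8 bond order of 1.27.

I check the charge on the oxygen as well. The calculation assigns a charge of -0.43 e on O8 in the reactant and a charge of -0.61 e on O8 at the transition state. Its carbon neighbour in the new carbonyl group has a charge of -0.03 e on C3 in the reactant and a charge of 0.13 e on C3 at the transition state.

Where does the saddle point sit between the two sides? The two breaking bonds have made 62% of their change in bond order on average. As to its position, the blind forecast that the transition state would be late holds: the saddle point is late.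

Now the energies. Between the two sides the computed enthalpies leave a reaction energy of 8.7 kcal/mol. The way back has a 58.2 kcal/mol reverse barrier above the products' complex. In the forward direction the calculation finds a barrier of 66.9 kcal/mol above the reactant. For this height, the blind forecast of 63.0 kcal/mol for the barrier was 3.9 kcal/mol too low.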